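A: The bonds to make and break can be read from the drawn reaction, `COC(=O)[C:3](/[CH:7]=[N:5]/c1cccc([N+](=O)[O-])c1)=[N+:4]=[N-:8]>>COC(=O)[c:3]1[cH:7][n:5](-c2cccc([N+](=O)[O-])c2)[n:8][n:4]1`. N5-N8 is the one bond that forms, and no bond breaks as drawn.

B: Where do those two atoms sit in the reactant?

A: N8 is the terminal diazo nitrogen and carries the formal negative charge. It is bonded to N4, which carries the formal positive charge and is bonded to C3. N5 is the imine nitrogen, doubly bonded to C7 and bearing the nitrophenyl ring. C7 bears one hydrogen and is joined to C3, which also bears the ester group.

B: And what does the drawn product look like?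

A: It has a five-membered ring of C3, C7, N5, N8 and N4. The ester group stays on C3 and the nitrophenyl ring stays on N5.

B: The step drawn here, read from left to right, is a ring closure of an alpha-diazoimine to a 1,2,3-triazole.

A: The saddle point and the minima on both sides were optimised at B3LYP-D3(BJ)/def2-SVP. Every other level here is a single point on those geometries.

B: How high is the barrier at each level, and how far does each number lie from the one at the geometry's own level?

A: Begin with the geometry's own level. Energies are given in electronic energy at B3LYP-D3(BJ)/def2-SVP in the gas phase, unless something else is named, and a barrier is counted from the reactant at its lowest located minimum. The calculation finds a barrier in electronic energy above the reactant at its lowest located minimum at B3LYP-D3(BJ)/def2-SVP in the gas phase that comes to 7.9 kcal/mol.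

B: What about the energy between the two sides?

A: For that, the step has a reaction energy in electronic energy between the separate, relaxed molecules of the two sides at B3LYP-D3(BJ)/def2-SVP in the gas phase that comes to -12.0 kcal/mol.

B: Take B3LYP/6-31G(d) next. What is the barrier there?

A: On those geometries the step has a barrier in electronic energy above the reactant at its lowest located minimum at B3LYP/6-31G(d)//B3LYP-D3(BJ)/def2-SVP in the gas phase that comes to 7.9 kcal/mol.

B: And the two sides?

A: Between them stands a reaction energy in electronic energy between the separate, relaxed molecules of the two sides at B3LYP/6-31G(d)//B3LYP-D3(BJ)/def2-SVP in the gas phase that comes to -12.2 kcal/mol.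

B: What is the shift in the barrier?

A: Going from B3LYP-D3(BJ)/def2-SVP to B3LYP/6-31G(d)//B3LYP-D3(BJ)/def2-SVP, in electronic energy in the gas phase, moves the barrier, counted from the reactant at its lowest located minimum, by 0.0 kcal/mol, which counts as about the same.

B: Now for M06-2X/6-311+G(d,p). What barrier comes out?

A: On the same geometries the step shows a barrier in electronic energy above the reactant at its lowest located minimum at M06-2X/6-311+G(d,p)//B3LYP-D3(BJ)/def2-SVP in the gas phase that comes to 12.5 kcal/mol. For the two sides it has a reaction energy in electronic energy between the separate, relaxed molecules of the two sides at M06-2X/6-311+G(d,p)//B3LYP-D3(BJ)/def2-SVP in the gas phase that comes to -13.6 kcal/mol.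

B: And the shift?

A: Going from B3LYP-D3(BJ)/def2-SVP to M06-2X/6-311+G(d,p)//B3LYP-D3(BJ)/def2-SVP, in electronic energy in the gas phase, raises the barrier, counted from the reactant at its lowest located minimum, by 4.6 kcal/mol.

B: That leaves ωB97X-D/6-311+G(d,p), on the same geometries. What are its two numbers?

A: For the saddle point, the calculation has a barrier in electronic energy above the reactant at its lowest located minimum at ωB97X-D/6-311+G(d,p)//B3LYP-D3(BJ)/def2-SVP in the gas phase that comes to 10.5 kcal/mol. For the two sides, the step comes with a reaction energy in electronic energy between the separate, relaxed molecules of the two sides at ωB97X-D/6-311+G(d,p)//B3LYP-D3(BJ)/def2-SVP in the gas phase that comes to -15.3 kcal/mol.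

B: And its shift?

A: Going from B3LYP-D3(BJ)/def2-SVP to ωB97X-D/6-311+G(d,p)//B3LYP-D3(BJ)/def2-SVP, in electronic energy in the gas phase, raises the barrier, counted from the reactant at its lowest located minimum, by 2.6 kcal/mol.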